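As drawn, `CCC[C@@H:2]1[CH:8]=[CH:4][CH:6]=[CH:3]C1` is a six-membered ring with a conjugated diene and two saturated ring carbons. One of them, C2, bears the propyl group and the hydrogen H2, and it is bonded to the diene end C8. The other diene end, C3, is joined to the remaining ring methylene. The labelled reaction is `CCC[C@H:2]1C[CH:3]=[CH:6][CH:4]=[CH:8]1>>CCC[C:2]1=[CH:8][CH:4]=[CH:6][CH2:3]C1`. H2-C2 breaks and H2-C3 forms. C2-C8 and C4-C6 rise to double bonds, while C8-C4 and C6-C3 drop to single bonds. In the product `CCCC1=CC=CCC1` the propyl group stands on a carbon of the diene.

The forecaster pictured a hydrogen passing from one end of a five-carbon unit to the other in a single act. It reasoned that the ring keeps the two ends close, so that the distortion needed would be slight. The forecaster argued that a carbon-hydrogen bond must be largely given up while the new one would be only partly made. The propyl group was thought to do little, and the forecaster expected at best a slight help from it at C2. For the reaction energy, the forecaster reasoned that moving the alkyl group from a saturated carbon onto a double bond should stabilise the product somewhat.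

To put numbers to this a convention is needed: the level is ωB97M-V/def2-TZVP//B3LYP-D3(BJ)/def2-SVP in the gas phase and the energies are given in electronic energy, unless something else is named; a barrier is counted from the reactant at its lowest located minimum. For the saddle point of the hydrogen shift the calculation finds a 42.2 kcal/mol barrier in electronic energy above the reactant at its lowest located minimum at ωB97M-V/def2-TZVP//B3LYP-D3(BJ)/def2-SVP in the gas phase. The blind forecast of 37.0 kcal/mol for the barrier in electronic energy above the reactant at its lowest located minimum at ωB97M-V/def2-TZVP//B3LYP-D3(BJ)/def2-SVP in the gas phase came out 5.2 kcal/mol too low. The balance of the two sides comes out as a reaction energy of -2.9 kcal/mol in electronic energy between the separate, relaxed molecules of the two sides at ωB97M-V/def2-TZVP//B3LYP-D3(BJ)/def2-SVP in the gas phase. On that balance, the blind forecast of -3.0 kcal/mol for the reaction energy in electronic energy between the separate, relaxed molecules of the two sides at ωB97M-V/def2-TZVP//B3LYP-D3(BJ)/def2-SVP in the gas phase came out 0.1 kcal/mol too low, which counts as a hit.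

The same saddle point can be quoted in other kinds of energy. Zero-point energy is the vibrational energy that a molecule keeps even in its lowest vibrational state. With it included, the step has a 38.8 kcal/mol barrier in electronic energy with zero-point energy above the reactant at its lowest located minimum at ωB97M-V/def2-TZVP//B3LYP-D3(BJ)/def2-SVP in the gas phase. The thermal terms then lead to a 38.6 kcal/mol barrier in enthalpy above the reactant at its lowest located minimum at ωB97M-V/def2-TZVP//B3LYP-D3(BJ)/def2-SVP in the gas phase. As a shift, going from electronic energy to enthalpy at B3LYP-D3(BJ)/def2-SVP in the gas phase lowers the barrier, counted from the reactant at its lowest located minimum, by 3.7 kcal/mol. The harmonic treatment yields a 39.1 kcal/mol barrier in free energy (harmonic, 1 atm) above the reactant at its lowest located minimum at ωB97M-V/def2-TZVP//B3LYP-D3(BJ)/def2-SVP in the gas phase. Treating the low modes separately leaves a 39.1 kcal/mol barrier in free energy (low modes after Grimme, 1 atm) above the reactant at its lowest located minimum at ωB97M-V/def2-TZVP//B3LYP-D3(BJ)/def2-SVP in the gas phase. At the other standard state one obtains a 39.1 kcal/mol barrier in free energy (low modes after Grimme, 1 M) above the reactant at its lowest located minimum at ωB97M-V/def2-TZVP//B3LYP-D3(BJ)/def2-SVP in the gas phase.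

The level of theory is the next variable: keeping the structures of the saddle point and of the minima on both sides as B3LYP-D3(BJ)/def2-SVP gave them, the barrier in electronic energy above the reactant at its lowest located minimum in the gas phase is 40.3 kcal/mol at B3LYP-D3(BJ)/def2-SVP, 40.9 kcal/mol at B3LYP-D3(BJ)/def2-TZVP, 42.3 kcal/mol at M06-2X/def2-TZVP and 42.2 kcal/mol at ωB97M-V/def2-TZVP. For the basis set alone, set against B3LYP-D3(BJ)/def2-SVP, B3LYP-D3(BJ)/def2-TZVP//B3LYP-D3(BJ)/def2-SVP moves the barrier, counted from the reactant at its lowest located minimum, by 0.7 kcal/mol, which counts as about the same, both in electronic energy in the gas phase. With a different functional, set against B3LYP-D3(BJ)/def2-SVP, M06-2X/def2-TZVP//B3LYP-D3(BJ)/def2-SVP raises the barrier, counted from the reactant at its lowest located minimum, by 2.0 kcal/mol, both in electronic energy in the gas phase. The medium comes last. Going from the gas phase to a conductor-like polarizable continuum model of toluene at B3LYP-D3(BJ)/def2-SVP, in electronic energy, moves the barrier, counted from the reactant at its lowest located minimum, by 0.1 kcal/mol, which counts as about the same. Going from the gas phase to a conductor-like polarizable continuum model of acetonitrile at B3LYP-D3(BJ)/def2-SVP, in electronic energy, moves the barrier, counted from the reactant at its lowest located minimum, by 0.2 kcal/mol, which counts as about the same.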